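Question: for the ring opening `[H]/N=C1/N[CH2:8]/[C:3]1=[N:5]\[H]>>[H]/N=C(/N[CH3:8])[C:3]#[N:5]`, what would somebody who sees only the structures say about the barrier, the two breaking bonds and the look of the transition state, and what does the calculation give on each point?

The forecaster could see the two drawn structures, the list of bonds that change, and the method and medium of the calculation. It could see no energy, no length and no bond order. The reactant `[H]/N=C1/N[CH2:8]/[C:3]1=[N:5]\[H]` is a ring of four atoms that carries two imine groups outside the ring. The product `[H]/N=C(/N[CH3:8])[C:3]#[N:5]` is an open chain with a cyano group and a methyl group on nitrogen. Between the two pictures C8-C3 breaks, N5-H5 breaks, and C8-H5 forms. The four reacting atoms N5, C3, C8 and H5 make up the ring of the transition state.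

On the barrier, the forecaster reasoned that a shift of hydrogen within four centres should be costly, because the orbitals in the plane would overlap poorly and because the hydrogen would have to bridge two atoms that are being pushed apart. It reasoned that three things should bring the cost down: the opening of the small ring, the developing triple bond, and donation from the lone pair of the ring nitrogen toward C8. The forecaster concluded that the barrier should lie below that of a comparable cleavage in an open chain.

On the position, the forecaster expected a large release of energy and argued that the transition state should therefore not be late. It reasoned that the geometry of the four centres would all the same force both breaking bonds to stretch a good deal. The forecaster pictured C8-C3 clearly stretched and N5-H5 elongated. Weighing the two arguments, it judged that the transition state should be central.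

The data set of Grambow, Pattanaik and Green reports no path followed down from this saddle point; it checked that the motion of the imaginary mode fits the bonds that change. The saddle point and the energies at ωB97X-D3/def2-TZVP are the set's: electronic energies in the gas phase, each side as the set optimised it. Ours, at B3LYP-D3(BJ)/def2-SVP on the set's geometries, are the bond orders (Wiberg, IAO basis), the IAO charges and any energy named at that level. The direction told here is the opposite of the one that the set lists, and the barrier at the set's level is counted from the set's own energies of the saddle point and of the side told here as the reactant.

The geometry of the saddle point comes first, bond by bond. For the carbon-carbon bond the optimised structures show a C8-C3 distance of 1.53 Å in the reactant and a C8-C3 distance of 2.02 Å at the transition state. On this length, the forecast of 2.02 Å for C8-C3 was exactly right, which counts as a hit. For the bond from nitrogen to hydrogen there is an N5-H5 distance of 1.02 Å in the reactant, and next to it an N5-H5 distance of 1.33 Å at the transition state. The forecast of 1.35 Å for N5-H5 was 0.02 Å too long, which counts as a hit. The new bond to C8 stands at a C8-H5 distance of 1.72 Å, to be set beside a C8-H5 distance of 1.09 Å in the product. The motion at the saddle point has a single imaginary frequency of 2119i cm-1.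

The bond orders say how far each bond has changed in this one picture. For the breaking bonds, C8-C3 has made 69% of its change in bond order at the transition state, and N5-H5 has made 70% of its change in bond order. Side by side, the bond order of C8-C3 at the transition state, 0.31, and that of N5-H5, 0.27, are about the same. For the forming bond, C8-H5 has made 15% of its change in bond order at the transition state; in the comparison, C8-C3 is further along than C8-H5 at the transition state, and at the transition state, C8-H5 is less advanced than N5-H5. The bond that becomes the cyano group shows a C3-N5 bond order of 2.19 at the transition state. The charges at the two ends of the new bond can be read in pairs. C8 carries a charge of -0.18 e on C8 in the reactant and a charge of -0.38 e on C8 at the transition state. H5 carries a charge of 0.25 e on H5 in the reactant and a charge of 0.39 e on H5 at the transition state. Over the bonds as a group, on average the three forming and breaking bonds stand at 51% of their change in bond order. As to where the saddle point lies, the blind forecast that the transition state would be central holds: the transition state is central.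

Now the energies. The product side gives a reaction energy that comes to -15.9 kcal/mol. For the way back the calculation has a reverse barrier above the product that comes to 100.8 kcal/mol. In the direction told, the saddle point means a barrier of 84.9 kcal/mol above the reactant. Concerning this height, the blind forecast of 38.0 kcal/mol for the barrier was 46.9 kcal/mol too low.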